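`C[N-:5][N+:6]#[C:4]c1ccc([N+](=O)[O-])cc1.[CH:7]#[CH:8]`

On the left of the arrow, C4 of `C[N-:5][N+:6]#[C:4]c1ccc([N+](=O)[O-])cc1` carries a benzene ring with a nitro group at the para position, and N5 carries a methyl group. N6 stands between them and bears no group: its two neighbours are C4 and N5. As drawn, N5 has a formal negative charge, N6 a formal positive charge, and C4-N6 is a triple bond. The partner, `[CH:7]#[CH:8]`, is ethyne: C7 and C8 each bear one hydrogen, and C7-C8 is a triple bond. C7 and C8 are alike as drawn, and their labels serve to tell which of them ends up bonded to which atom of the other molecule. The whole reaction is written `C[N-:5][N+:6]#[C:4]c1ccc([N+](=O)[O-])cc1.[CH:7]#[CH:8]>>C[n:5]1[n:6][c:4](-c2ccc([N+](=O)[O-])cc2)[cH:7][cH:8]1`.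

As drawn, from left to right, this step is a 1,3-dipolar cycloaddition of a nitrile imine to an alkyne.

Reading across the arrow, the two molecules become one through two new bonds: C4-C7 forms and N5-C8 forms. No bond is drawn as broken. C4-N6 and C7-C8, each triple on the left, are drawn as ring bonds on the right. N5 and N6 stay joined to each other throughout the drawing. The product, `C[n:5]1[cH:8][cH:7][c:4](-c2ccc([N+](=O)[O-])cc2)[n:6]1`, is a pyrazole, a ring of five atoms with two adjacent nitrogens. Going round this ring from N5, one meets N6, C4, C7 and C8, and C8 closes back onto N5. The groups stay where they were: the methyl group on N5, the para-nitrophenyl group on C4, and one hydrogen each on C7 and C8. N6 remains without a group, now as a ring nitrogen between N5 and C4. The formal charges on N5 and N6 are gone from the drawing of the product, and the nitro group is drawn the same on both sides. Of the four atoms that gain a new bond, then, C4 bears an aryl group, N5 a methyl group, and C7 and C8 hydrogen alone. The drawings fix the connections at the two ends of the step, and they are silent on the path between those ends.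

How far a bond has come means the share that it has made of its change in Wiberg bond order between the path's two ends; energies are electronic, at B3LYP-D3(BJ)/def2-SVP, in the gas phase, counted from the complex of the two partners. This step's barrier is 10.0 kcal/mol and its reaction energy -109.6 kcal/mol. The saddle point in numbers: C4-C7 2.34 Å (bond order 0.21) and N5-C8 2.46 Å (bond order 0.18). On the mean the two forming bonds have come 15% of their way at the saddle point; the 149 steps of its class computed alike show a median of 15%, eight of ten between 13% and 17%: this step lies inside that span. These steps split at their median reaction energy, -107.9 kcal/mol: the more downhill half has its saddle points at a median of 14%, the other half at 16%: 2 points apart, the more downhill half the less far along, but step by step the tie is weak (a correlation of +0.44 between reaction energy and progress; under +0.50): in this class the two halves do not part clearly; this step is of the more downhill half. Beside two other classes computed alike, from the most downhill on, each with its median reaction energy and the median of how far the bonds have come at its saddle points: this step's class, 149 steps: -107.9 kcal/mol, 15%; a ring closure of an alpha-diazoimine to a 1,2,3-triazole, 54 steps: -22.4 kcal/mol, 20%; a loss of dinitrogen from a 2,5-disubstituted tetrazole to a nitrile imine, 74 steps: +20.4 kcal/mol, 68%. In this step's class the bonds have come within 2 points of the class's median in eight of ten or more of the steps: so much to allow for on a next step of the class.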